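The question: follow the reaction `CS(=O)(=O)[N:7]=[N+:1]=[N-:6].CC(C)[C:3]#[C:2]C>>CC(C)[c:3]1[n:6][n:1][n:7](S(C)(=O)=O)[c:2]1C` along its path from the reactant end to the product end, and state where the transition state lies, how high the barrier is and what reaction energy results.

Start with the groups on the reacting atoms. In the azide `CS(=O)(=O)[N:7]=[N+:1]=[N-:6]`, N7 carries the methylsulfonyl group, N1 is bonded to N7 and N6 and bears the formal positive charge, and the terminal N6 bears the formal negative charge and carries no substituent. In the alkyne `CC(C)[C:3]#[C:2]C`, C2 and C3 are joined by the triple bond; C2 carries the methyl group and C3 the isopropyl group, and neither of them bears a hydrogen.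

As drawn, from left to right, this step is a 1,3-dipolar cycloaddition of an azide to an alkyne.

The product `CC(C)[c:3]1[n:6][n:1][n:7](S(C)(=O)=O)[c:2]1C` is drawn with a five-membered ring. Two bonds form: N7-C2 and N6-C3. In the product, N1 stands between N6 and N7, C2 remains bonded to C3, the methylsulfonyl group stays on N7, the methyl group stays on C2, and the isopropyl group stays on C3. The drawing thus puts the methyl-bearing carbon next to the sulfonyl-bearing nitrogen, and the isopropyl-bearing carbon next to the bare terminal nitrogen.

The level is B3LYP-D3(BJ)/def2-SVP in the gas phase, the energies are given in electronic energy and a barrier is counted from the complex of the two partners, unless something else is named. Bond orders are Wiberg bond orders in the IAO basis and charges are IAO charges. The path runs in one stage.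

Where does the transition state lie in the stretch in which the bonds change? The transition state comes at 27% of the stretch of the path in which the bonds change. The atoms to look at there are N7 with C2, and N6 with C3. 27% into the stretch of the path in which the bonds change, the electronic energy at B3LYP-D3(BJ)/def2-SVP in the gas phase stands at 22.7 kcal/mol above the complex of the two partners; N7-C2 is 2.32 Å long (bond order 0.21), N6-C3 is 2.11 Å long (0.32).

How high is the barrier? The calculation gives a barrier of 22.7 kcal/mol in electronic energy above the complex of the two partners at B3LYP-D3(BJ)/def2-SVP in the gas phase. Right beside it stands a barrier of 24.9 kcal/mol in electronic energy above the complex of the two partners at ωB97M-V/def2-TZVP//B3LYP-D3(BJ)/def2-SVP in the gas phase.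

How far along is the transition state by bond order? The two forming bonds have made 21% of their change in bond order at the transition state, on average: by that measure (under 40% early, over 60% late) it is early; where it lies on the way, in per cent of the stretch, is another measure.

Now turn once more to N7-C2 and N6-C3, towards the close of the stretch. 98% into the stretch of the path in which the bonds change, the electronic energy at B3LYP-D3(BJ)/def2-SVP in the gas phase stands at 34.0 kcal/mol below the complex of the two partners; N7-C2 is 1.45 Å long (bond order 1.13), N6-C3 is 1.39 Å long (1.25).

The point at 98% of that stretch is not the path's end: its energy stands 22.4 kcal/mol above the minimum at the product end of the path. The step has a -56.4 kcal/mol reaction energy in electronic energy between the minima at the two ends of the path at B3LYP-D3(BJ)/def2-SVP in the gas phase.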